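`F[C:9](=[CH2:2])[CH:8]=[O:6].C1C[CH:1]=[CH:7]O1>>F[C:9]1=[CH:8][O:6][C@H:1]2CCO[C@H:7]2[CH2:2]1`

On the way to the transition state, does the charge of the aldehyde carbon of the fluorinated enal turn negative by the largest amount among the reacting atoms?

As drawn, one molecule is an acrolein that bears a fluorine on the carbon next to its aldehyde group, `F[C:9](=[CH2:2])[CH:8]=[O:6]`, and the other is a five-membered cyclic enol ether, `C1C[CH:1]=[CH:7]O1`. Two bonds form, C2-C7 and O6-C1, and a new six-membered ring with one oxygen is fused onto the five-membered ring in `F[C:9]1=[CH:8][O:6][C@H:1]2CCO[C@H:7]2[CH2:2]1`. For the starting point of these atoms, at the reactant end of the path the two partners lie side by side in one complex.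

Atom by atom, the IAO charge, at B3LYP-D3(BJ)/def2-SVP, in e at the reactant end of the path, then at the transition state, then at the product end: C2 -0.28, -0.27, -0.27; C9 0.23, 0.21, 0.21; C8 0.24, 0.11, -0.01; O6 -0.38, -0.43, -0.34; C7 0.05, 0.05, 0.09; C1 -0.23, -0.06, 0.08.

C8 is the aldehyde carbon, held between the fluorine-bearing C9 and the carbonyl oxygen O6, and on the way to the transition state C8 has become more negative by 0.13 e: the largest such shift among the labelled atoms. C1 is the ring alkene carbon that has a methylene group of the ring beside it and that meets the carbonyl oxygen, and on the way to the transition state C1 has become more positive by 0.17 e: the largest such shift among the labelled atoms. By the transition state about half of the shift in charge on the labelled atoms has taken place.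

The Wiberg bond orders (IAO basis, at B3LYP-D3(BJ)/def2-SVP) of the bonds that change, again at the reactant end of the path, the transition state and the product end: C2-C7 0.00, 0.45, 0.99; O6-C1 0.00, 0.33, 0.93; C9-C8 1.02, 1.33, 1.76; C2-C9 1.82, 1.38, 1.02; C8-O6 1.87, 1.49, 1.05; C7-C1 1.84, 1.38, 0.97.

C2 is the methylene end of the enal and C7 is the alkene carbon next to the ring oxygen of the enol ether; in the mode that belongs to the single imaginary frequency of 553i cm-1 at the transition state, C2-C7 has the largest share of the stretching of the two forming bonds: 68%. Reactant end of the path, transition state, product end: in that order, the sum of the Wiberg orders of the changing bonds that end at one atom: C8 (C9-C8 and C8-O6): 2.89, 2.82, 2.81, all three within 0.10 of each other; C1 (O6-C1 and C7-C1): 1.84, 1.71, 1.90, the transition state's the lowest of the three.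

The reacting atoms close a ring of six atoms at the exo transition state, and for this ring closure the calculation finds a barrier of 26.9 kcal/mol in electronic energy above the separated molecules at ωB97M-V/def2-TZVP//B3LYP-D3(BJ)/def2-SVP in the gas phase.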